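Student: When this ring meets the alkyne, what happens to it, and in what sequence?

Tutor: Which bond in this step moves first? Start with the drawing, and keep it in front of you: `FC(F)(F)O[c:8]1nc[cH:6][n:3][n:7]1.O=[N+]([O-])c1cccc([C:4]#[CH:9])c1>>O=[N+]([O-])c1cccc(-[c:4]2[c:8](OC(F)(F)F)nc[cH:6][cH:9]2)c1.[N:3]#[N:7]`. Partner A is `FC(F)(F)O[c:8]1nc[cH:6][n:3][n:7]1`, which bears N3, C6, N7 and C8, and partner B is `[CH:9]#[C:4]c1cccc([N+](=O)[O-])c1`, which bears C4 and C9. The step drawn here, read from left to right, is a Diels-Alder reaction of a triazine or pyridazine with an alkyne in which dinitrogen leaves in the same kinetic step. From the saddle point the path followed at this level leads down to the aromatic ring and dinitrogen and passes the bicyclic adduct's geometry without stopping at a minimum.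

Now read the atoms. The ring of partner A has six atoms. C8 carries the trifluoromethoxy group and C6 carries a hydrogen, and these two carbons flank the N7-N3 pair. In partner B, C4 carries the ring with the nitro group and C9 carries a hydrogen. Two bonds form, C8-C4 and C6-C9, and two break, C8-N7 and N3-C6. N3 and N7 then leave as dinitrogen. The product ring, as drawn, also has six atoms.

That leaves several questions open. Do the two forming bonds keep pace, given that each carbon pair carries different groups? Do the two ring bonds break at once, and when do they start?

Begin with the geometry at the saddle point, where the optimised structure has C8-C4 at 2.46 Å and C6-C9 at 1.94 Å and C8-N7 at 1.37 Å and N3-C6 at 1.40 Å at the transition state. For comparison, the starting ring has a C8-N7 distance of 1.33 Å at the reactant end of the path and an N3-C6 distance of 1.33 Å.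

Lengths alone give no common scale across bonds, so turn to bond orders. Here, the bond orders are of Wiberg's kind, in the IAO basis and the charges are IAO charges, at B3LYP-D3(BJ)/def2-SVP. Of the two forming bonds, the bond order of C8-C4 at the transition state, 0.21, is smaller than that of C6-C9, 0.48. In terms of progress, C6-C9 has covered 33% of the way to its product bond order at the transition state, and C8-C4 has covered 16% of the way to its product bond order. On the ring side, C8-N7 has covered 11% of the way to its product bond order, and N3-C6 has covered 19% of the way to its product bond order. On average the four forming and breaking bonds stand at 20% of their change in bond order, and the saddle point is early.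

What about the sequence along the whole path? Along the path C6-C9 changes before C8-N7, and along the path C6-C9 changes before N3-C6. Along the path N3-C6 and C8-N7 change together. The path runs in two stages through a single transition state, with no minimum between them. The motion across the top has a single imaginary frequency of 502i cm-1, and C6-C9 makes up 73% of the stretching of the four forming and breaking bonds in the imaginary mode.

Now for the energies. Unless the sentence names something else, read every energy as electronic energy at M06-2X/def2-TZVP on geometries from B3LYP-D3(BJ)/def2-SVP in the gas phase and every barrier as measured from the complex of the two partners.

Which partner pays more to reach that shape? The electronic distortion energy of partner B at B3LYP-D3(BJ)/def2-SVP in the gas phase, 12.6 kcal/mol, is smaller than that of partner A, 22.1 kcal/mol. Once the attraction between the partners enters, the balance is this: the 22.1 kcal/mol of electronic energy to distort partner A, the 12.6 kcal/mol of electronic energy to distort partner B and the electronic interaction energy of -17.1 kcal/mol between them add up to the barrier of 17.6 kcal/mol in electronic energy above the separated molecules at B3LYP-D3(BJ)/def2-SVP in the gas phase.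

How high is the step, then? The calculation gives a barrier that comes to 29.7 kcal/mol above the complex of the two partners, in electronic energy at M06-2X/def2-TZVP//B3LYP-D3(BJ)/def2-SVP in the gas phase.

And where does the step end? The path closes with a reaction energy of -95.1 kcal/mol between the minima at the two ends of the path, in electronic energy at M06-2X/def2-TZVP//B3LYP-D3(BJ)/def2-SVP in the gas phase.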